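The question is how high the barrier of the step `CO/[CH:6]=[CH:5]/CCC/[CH:2]=[CH:3]/[CH:1]=[CH:9]/F>>CO[C@@H:6]1[C@H:5]2CCC[C@H:2]2[CH:3]=[CH:1][C@H:9]1F` stands, and how far that number differs from level to level on the same optimised structures.

Two new bonds have to be made, C2-C5 and C9-C6. What gives way are the double bonds: C5-C6 drops to a single bond, C2-C3 drops to a single bond and C1-C9 drops to a single bond, while C3-C1 rises to a double bond. The open chain carries a methoxy group on C6 and a fluorine atom on C9. C5 and C2 are linked by three methylene carbons, so C2-C5 closes a ring of five atoms. C9-C6 closes a ring of six atoms: C6, C5, C2, C3, C1 and C9.

As drawn, from left to right, this step is an intramolecular Diels-Alder reaction.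

The saddle point and the minima on both sides were optimised at B3LYP-D3(BJ)/def2-SVP, and at the saddle point the two rings meet at C2-C5 with a cis ring fusion. How high does this saddle point stand above the reactant? What do the other levels give on those structures? What does the reaction energy come to at each of them?

For the energies, the level is B3LYP-D3(BJ)/def2-SVP in the gas phase, the energies are given in electronic energy and a barrier is counted from the reactant at its lowest located minimum, unless something else is named. On its own optimised structures, the step has a 27.9 kcal/mol barrier in electronic energy above the reactant at its lowest located minimum at B3LYP-D3(BJ)/def2-SVP in the gas phase. The first single point on those structures yields a 33.0 kcal/mol barrier in electronic energy above the reactant at its lowest located minimum at B3LYP/def2-SVP//B3LYP-D3(BJ)/def2-SVP in the gas phase. Moving to the second basis set, the step has a 31.4 kcal/mol barrier in electronic energy above the reactant at its lowest located minimum at B3LYP-D3(BJ)/def2-TZVP//B3LYP-D3(BJ)/def2-SVP in the gas phase. A second functional brings a 26.4 kcal/mol barrier in electronic energy above the reactant at its lowest located minimum at PBE0-D3(BJ)/def2-SVP//B3LYP-D3(BJ)/def2-SVP in the gas phase. The last single point yields a 34.5 kcal/mol barrier in electronic energy above the reactant at its lowest located minimum at ωB97X-D/6-311+G(d,p)//B3LYP-D3(BJ)/def2-SVP in the gas phase.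

Now the reaction energies, from the open chain to the product with its two fused rings. The level of the geometry gives a reaction energy that comes to -30.8 kcal/mol in electronic energy between the reactant and the product, each at its lowest located minimum at B3LYP-D3(BJ)/def2-SVP in the gas phase. The first single point comes with a reaction energy that comes to -26.9 kcal/mol in electronic energy between the reactant and the product, each at its lowest located minimum at B3LYP/def2-SVP//B3LYP-D3(BJ)/def2-SVP in the gas phase. Next stands a reaction energy that comes to -25.4 kcal/mol in electronic energy between the reactant and the product, each at its lowest located minimum at B3LYP-D3(BJ)/def2-TZVP//B3LYP-D3(BJ)/def2-SVP in the gas phase. The second functional brings a reaction energy that comes to -39.7 kcal/mol in electronic energy between the reactant and the product, each at its lowest located minimum at PBE0-D3(BJ)/def2-SVP//B3LYP-D3(BJ)/def2-SVP in the gas phase. The list closes with a reaction energy that comes to -35.1 kcal/mol in electronic energy between the reactant and the product, each at its lowest located minimum at ωB97X-D/6-311+G(d,p)//B3LYP-D3(BJ)/def2-SVP in the gas phase.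

How far does each barrier lie from that of the geometry's own level? Taking the levels in the same order, with B3LYP-D3(BJ)/def2-SVP as the reference, B3LYP/def2-SVP//B3LYP-D3(BJ)/def2-SVP gives a barrier, counted from the reactant at its lowest located minimum, that is 5.1 kcal/mol higher, in electronic energy in the gas phase. For the second basis set, with B3LYP-D3(BJ)/def2-SVP as the reference, B3LYP-D3(BJ)/def2-TZVP//B3LYP-D3(BJ)/def2-SVP gives a barrier, counted from the reactant at its lowest located minimum, that is 3.5 kcal/mol higher, in electronic energy in the gas phase. For the second functional, with B3LYP-D3(BJ)/def2-SVP as the reference, PBE0-D3(BJ)/def2-SVP//B3LYP-D3(BJ)/def2-SVP gives a barrier, counted from the reactant at its lowest located minimum, that is 1.5 kcal/mol lower, in electronic energy in the gas phase. For the last of the levels, with B3LYP-D3(BJ)/def2-SVP as the reference, ωB97X-D/6-311+G(d,p)//B3LYP-D3(BJ)/def2-SVP gives a barrier, counted from the reactant at its lowest located minimum, that is 6.6 kcal/mol higher, in electronic energy in the gas phase.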